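`C[n:7]1[n:4][n:8][c:1](-c2ccc(Cl)cc2)[n:6]1>>C[N-:7][N+:6]#[C:1]c1ccc(Cl)cc1.[N:4]#[N:8]`

`C[n:7]1[n:4][n:8][c:1](C(F)(F)F)[n:6]1>>C[N-:7][N+:6]#[C:1]C(F)(F)F.[N:4]#[N:8]`

Each of the two reactions drawn here, read from left to right, is a loss of dinitrogen from a 2-substituted tetrazole to a nitrile imine.

One swap separates the two drawings: the group on C1 is a 4-chlorophenyl group in the 4-chlorophenyl member and a trifluoromethyl group in the trifluoromethyl member. Everything else in the drawings is shared. Each reactant is a five-membered ring of four nitrogens and one carbon; going round, the atoms run N7, N4, N8, C1, N6 and back to N7. A methyl group sits on N7 in both. The bond changes as drawn are the same for both members: two bonds break, C1-N8 and N7-N4, and no new bond forms between separate atoms. This cuts the ring into two products. N4 and N8 leave as dinitrogen, joined to each other by a triple bond. The other product is an open chain of N7, N6 and C1, drawn with a triple bond between N6 and C1, a positive formal charge on N6 and a negative one on N7. Note for later: the changed group sits directly on C1, an atom that loses a bond. The chlorine of the 4-chlorophenyl group stands on the ring carbon opposite the one bonded to C1.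

Electronic energy and the gas phase hold for every barrier here; two barriers that lie 1.0 kcal/mol or less apart count as too close to call; no structure is optimised anew for either level: the geometries are those of B3LYP-D3(BJ)/def2-SVP; the zero of both barriers is the reactant at its lowest located minimum. The 4-chlorophenyl member comes to a barrier of 51.1 kcal/mol at M06-2X/def2-TZVP, the trifluoromethyl member to one of 52.3 kcal/mol; the 4-chlorophenyl member's is the lower by 1.2 kcal/mol. At ωB97M-V/def2-TZVP the calculation gives 52.2 kcal/mol for the 4-chlorophenyl member and 52.6 kcal/mol for the trifluoromethyl member: the two lie 0.4 kcal/mol apart, too close to call. The barriers move by +1.1 kcal/mol for the 4-chlorophenyl member and by +0.3 kcal/mol for the trifluoromethyl member between M06-2X/def2-TZVP and ωB97M-V/def2-TZVP; the gap, the trifluoromethyl member's barrier less the 4-chlorophenyl member's, goes from +1.2 kcal/mol to +0.4 kcal/mol: a move of 0.8 kcal/mol. Among 46 counted pairs that 46 reactions of the class form, a single barrier moves by a median of 0.9 kcal/mol, the gap of a pair by a median of 0.2 kcal/mol, signs left aside; eight of ten gaps keep within 0.6 kcal/mol; among the 30 pairs with a called gap at M06-2X/def2-TZVP the order is the same at ωB97M-V/def2-TZVP for 28, the other way round for none and too close to call for 2; this pair is among those counted. As for a further pair of this class, the estimate of the gap at ωB97M-V/def2-TZVP is the gap at M06-2X/def2-TZVP, to within 0.6 kcal/mol in eight cases of ten; a barrier by itself moves by 0.9 kcal/mol in the median, at least twice as far as a gap (0.2 kcal/mol); none of these numbers says how accurate either level is. With 0.8 kcal/mol, the move of this pair's gap lies beyond the 0.6 kcal/mol that eight of ten keep; the 4-chlorophenyl member has the lower barrier at M06-2X/def2-TZVP; at ωB97M-V/def2-TZVP the two are too close to call.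

How often such an estimate holds was counted on some computed cases of the class; for further cases it may hold less often.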